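Which alkyne carbon ends up bonded to oxygen when `C[C:9](C)=[S+:4][O-:5]` adds to `FC(F)C[C:1]#[CH:3]`? In the sulfur partner, C9 carries two methyl groups and is double-bonded to S4, which bears a formal positive charge; S4 is also bonded to O5, which bears a formal negative charge. In the alkyne, C3 is the terminal carbon and holds a hydrogen, while C1 carries a methylene group that leads on to a carbon with two fluorines. C9 and O5 each need one alkyne carbon, and two pairings exist. The substituted carbon at carbon path joins C9 to C1 and O5 to C3: `C[C:9](C)=[S+:4][O-:5].FC(F)C[C:1]#[CH:3]>>C[C:9]1(C)[S:4][O:5][CH:3]=[C:1]1CC(F)F`, giving `C[C:9]1(C)[S:4][O:5][CH:3]=[C:1]1CC(F)F`. The substituted carbon at oxygen path joins C9 to C3 and O5 to C1: `C[C:9](C)=[S+:4][O-:5].FC(F)C[C:1]#[CH:3]>>C[C:9]1(C)[S:4][O:5][C:1](CC(F)F)=[CH:3]1`, giving `C[C:9]1(C)[CH:3]=[C:1](CC(F)F)[O:5][S:4]1`. Each product is a five-membered ring of C9, S4, O5, C1 and C3, and C9-S4 drops to a single bond on either path. A carbon-carbon double bond stands in the ring where the triple bond stood.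

For what comes next, the charges are IAO charges and the bond orders are of Wiberg's kind, in the IAO basis, at B3LYP-D3(BJ)/def2-SVP. Three questions stay open. What barrier does each path have? How do the two new bonds stand against each other at the transition state? What charge does O5 carry there?

At each transition state the reacting atoms form a ring of five atoms. Where does that point lie on the way from the starting molecules to the product? The transition state is early in both paths. Take the substituted carbon at carbon path, with C9-C1 and O5-C3 as its new bonds. Which of the two has come further? C9-C1 and O5-C3 are about equally far along at the transition state of the substituted carbon at carbon path. The alkyne carbons of this structure carry -0.10 e on C1 at the transition state of the substituted carbon at carbon path and -0.12 e on C3. The optimised structure of the substituted carbon at oxygen path, with C9-C3 and O5-C1 as its new bonds, has 0.05 e on C1 at the transition state of the substituted carbon at oxygen path and -0.25 e on C3.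

Now the energies, where unless something else is named, barriers are counted from the separated molecules and given in electronic energy, in the gas phase, at ωB97M-V/def2-TZVP//B3LYP-D3(BJ)/def2-SVP. How high are the two barriers? In the calculation, going from the substituted carbon at oxygen path to the substituted carbon at carbon path raises the barrier in electronic energy above the separated molecules at ωB97M-V/def2-TZVP//B3LYP-D3(BJ)/def2-SVP in the gas phase by 3.6 kcal/mol, from 21.3 kcal/mol to 24.9 kcal/mol. With both numbers in place, The substituted carbon at oxygen path is favoured over the substituted carbon at carbon path, of the paths computed. Beside these stands a second pair of barriers: the barrier in electronic energy above the separated molecules at B3LYP-D3(BJ)/def2-SVP in the gas phase on the substituted carbon at oxygen path, 10.8 kcal/mol, is lower than that on the substituted carbon at carbon path, 15.0 kcal/mol. Turning to the two products, the reaction energy in electronic energy between the separate, relaxed molecules of the two sides at ωB97M-V/def2-TZVP//B3LYP-D3(BJ)/def2-SVP in the gas phase on the substituted carbon at carbon path, -46.5 kcal/mol, is higher than that on the substituted carbon at oxygen path, -50.1 kcal/mol.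

What sets the two transition states apart? Placed side by side, the two paths are about the same in the mean share of their change in bond order that the two forming bonds have made and the charge on C9, all at the transition state. Two further comparisons remain. The balance between the new bonds comes out in one number: the synchronicity at the transition state of the substituted carbon at carbon path, 1.00, is larger than that at the transition state of the substituted carbon at oxygen path, 0.77. The other comparison concerns the oxygen atom: the charge on O5 at the transition state of the substituted carbon at oxygen path, -0.75 e, is more negative than that at the transition state of the substituted carbon at carbon path, -0.68 e. Does the charge on O5 at the transition state go along with the barrier?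

In this pair the lower barrier in electronic energy above the separated molecules at ωB97M-V/def2-TZVP//B3LYP-D3(BJ)/def2-SVP in the gas phase goes with the more negative charge on O5 at the transition state.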